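What has to happen to the bonds in `C[C:1]1=[C:5](C)[C@H:2](c2ccco2)[C:3]1=O>>C[C:1](/[C:5](C)=[CH:2]/c1ccco1)=[C:3]=O`, and how high is the barrier for that step?

Start with the bonds: C3-C2 has to break, C3-C1 and C5-C2 each rise to a double bond, and C1-C5 drops to a single bond, while no bond forms between atoms that were unconnected in the reactant. As drawn, from left to right, this step is an electrocyclic ring opening of a cyclobutenone to a vinylketene.

Now look at the reactant, `C[C:1]1=[C:5](C)[C@H:2](c2ccco2)[C:3]1=O`, one atom at a time. Its ring has four members, all carbon: C1, C5, C2 and C3. C1 and C5 each carry a methyl group, and they share the double bond of that ring. C3 is the ketone carbon, with its oxygen doubly bonded and C1 and C2 as its neighbours in the ring. C2 is the one stereocentre of the molecule: it carries a hydrogen and a furan ring, attached through the furan carbon next to the furan oxygen. So the bond that has to break joins the ketone carbon to the carbon that bears the furan ring.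

The product, `C[C:1](=[C:3]=O)/[C:5](C)=[CH:2]/c1ccco1`, has no four-membered ring, and the furan ring is untouched. What is new in it is an open chain with a ketene end: C3 now bears its oxygen and C1 alone, and C1 keeps its methyl group. C2 is no longer a stereocentre, and it bears its hydrogen and the furan ring on a new alkene with C5. As drawn, C1 and the furan ring stand trans across that alkene.

Counted from the minimum at the reactant end of the path: electronic energies, gas phase, geometries from B3LYP-D3(BJ)/def2-SVP throughout. Between B3LYP-D3(BJ)/def2-SVP and ωB97M-V/def2-TZVP this step's barrier moves by +5.4 kcal/mol: from 21.2 kcal/mol to 26.6 kcal/mol. Of its class 95 steps are computed alike: for them that move has a median of +4.1 kcal/mol, and eight of ten lie between +2.9 kcal/mol and +5.1 kcal/mol: this step lies over the upper end of that span. What to allow for on a next step of this class computed alike: 1.2 kcal/mol around the barrier at B3LYP-D3(BJ)/def2-SVP with the class's median added, as in eight of ten or more of these steps. On this step itself 21.2 kcal/mol with the median added gives 25.3 kcal/mol, 1.3 kcal/mol from the 26.6 kcal/mol at ωB97M-V/def2-TZVP: outside that allowance; with nothing added the two barriers lie 5.4 kcal/mol apart; this step is one of the 95 steps counted.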